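The forecaster could see the structures and the bonds that change, and it could see no number of the calculation. The step as drawn is `[n:7]1(cc(-c2ccccc2)c(cc1=O)Cc1cccc2ccccc21)[CH:4]C.O=C(OC)[CH:3]=[CH2:6]>>c1cc(-c2c[n:7](c(=O)cc2Cc2cccc3c2cccc3)[C@@H:4](C)[CH2:6][CH:3]C(OC)=O)ccc1`.

In kind, the step is an addition of a carbon radical to an alkene that carries an acceptor group.

In the substrate, C4 carries the radical, a methyl group and the ring nitrogen N7. In the methyl acrylate, C6 is the terminal methylene carbon and C3 bears the ester group. C4-C6 forms, and C6-C3 becomes a single bond.

What should these structures alone say about the barrier? The forecaster reasoned that C4 would attack the open terminal carbon C6 and that the radical would move to C3, beside the ester group. It thought that the nitrogen would stabilise the radical at C4 only in part, because its lone pair would be partly tied up in the ring. Some polar assistance should remain, with charge flowing toward the ester group. The forecaster reasoned that the barrier would contain the whole electronic climb from the bound partners. It expected a positive free energy correction on top of that climb, since the tighter forming bond would cost some entropy.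

What should they say about the forming bond? The forecaster reasoned that a carbon-carbon pi bond would be traded for a stronger sigma bond. It expected the stabilised radical at C4 to push the transition state slightly later than for a simple alkyl radical. It also expected the energy released to keep the forming bond long.

How large is the barrier? For the energies from here on, the measure is gas-phase free energy (1 atm, 298 K, low modes treated after Grimme), from the two partners' complex. OrbMol v2 (a neural network potential) yielded both energies and geometries.

The calculation arrives at a barrier that comes to 7.5 kcal/mol. The blind guess of 9.5 kcal/mol for the barrier was 2.0 kcal/mol too high. A single conformer and arrangement of the partners was followed, and a lower one is not ruled out.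

What energy separates the two sides of the step? Here the step shows a -14.0 kcal/mol reaction energy between the path's two minima.

What do the bonds look like? Across the three structures, the alkene bond shows C6-C3 of length 1.33 Å at the reactant end of the path, C6-C3 measuring 1.36 Å at the transition state and C6-C3 measuring 1.48 Å at the product end of the path. The bond from the radical carbon to the ring nitrogen shows C4-N7 at 1.37 Å at the path's start, C4-N7 measuring 1.38 Å at the transition state and C4-N7 measuring 1.47 Å in the path's last minimum.

The new bond remains. The product has C4-C6 at 1.55 Å at the product end. The optimised transition state has a C4-C6 distance of 2.23 Å at the transition state. The forecast of 2.27 Å for C4-C6 turned out 0.04 Å too long. The potential imitates ωB97M-V in def2-TZVPD.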